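Student: Which bonds have to be made and broken in `CC[CH:2]=[C:7]=O.CC(Cl)=[C:3]=[O:8]>>CC[C@H:2]1[C:7](=O)[O:8]/[C:3]1=C(\C)Cl`?

Tutor: Two bonds form: C2-C3, which joins a carbon of one ketene to a carbon of the other, and C7-O8, which joins the central carbon of the first ketene to the oxygen of the second. As drawn, from left to right, this step is a [2+2] cycloaddition of two ketenes to a 4-alkylidene beta-lactone (the diketene type). C2-C7 drops to a single bond, and C3-O8 drops to a single bond. The molecule on the left, `CC[CH:2]=[C:7]=O`, is ethylketene; its C2 carries an ethyl group and a hydrogen, and its C7 is the central ketene carbon. The second molecule, `CC(Cl)=[C:3]=[O:8]`, has a terminal carbon that carries a methyl group and a chlorine, and C3 is its central carbon, double-bonded to O8. The product, `CC[C@H:2]1[C:7](=O)[O:8]/[C:3]1=C(\C)Cl`, has one four-membered ring of three carbons and one oxygen. Its C2 is a stereocentre, with the configuration given in the drawing. C7 is now the carbonyl carbon of the lactone. C3 carries the exocyclic double bond to the carbon with the methyl group and the chlorine, and the drawing specifies the geometry of that double bond.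

The energies are electronic, in the gas phase; a reaction energy is the difference between the separate, relaxed molecules of the two sides; one set of geometries, optimised at B3LYP-D3(BJ)/def2-SVP, serves both levels. This step's reaction energy reads -39.8 kcal/mol at B3LYP-D3(BJ)/def2-SVP and -32.8 kcal/mol at B3LYP-D3(BJ)/def2-TZVP; the shift is +7.0 kcal/mol. Within the class, over 134 counted steps, the shift has a median of +6.4 kcal/mol, eight of ten from +5.9 kcal/mol to +7.2 kcal/mol; among those counted, this step lies inside that span. With a further step of this class in hand, its reaction energy at B3LYP-D3(BJ)/def2-SVP plus 6.4 kcal/mol stands for the one at B3LYP-D3(BJ)/def2-TZVP, with a margin of 0.8 kcal/mol, as far as that span reaches from the median; it is the shift's spread that the margin measures: how near either level comes to the true value is another matter. On this step: -39.8 kcal/mol plus 6.4 kcal/mol gives -33.4 kcal/mol; the calculation at B3LYP-D3(BJ)/def2-TZVP has -32.8 kcal/mol; the two values lie 0.6 kcal/mol apart, inside the margin. With the geometries unchanged, a better level, ωB97M-V/def2-TZVP, gives this step a reaction energy of -40.0 kcal/mol.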